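In `C1CO[B:4]([CH2:9][C:3]#[CH:2])O1`, B4 bears two oxygens and the methylene carbon C9. A two-carbon bridge links the two oxygens on boron into a five-membered ring. C9 is bonded to C3, the inner carbon of the terminal triple bond C2-C3, and C2 carries one hydrogen. In `C1CC1[CH:1]=[O:7]`, the aldehyde carbon C1 carries one hydrogen and a cyclopropyl group and is double-bonded to O7. The product is the single molecule `C1CO[B:4]([O:7][C@H:1](C2CC2)[CH:2]=[C:3]=[CH2:9])O1`. The step drawn here, read from left to right, is a propargylboration of an aldehyde, in which the far end of the triple bond takes the carbonyl carbon over a ring of six. On the product side, two bonds are new: C2-C1, between the alkyne end and the former carbonyl carbon, and B4-O7, between boron and the former carbonyl oxygen. C9-B4 is gone, as boron passes from C9 to O7. O7-C1 drops to a single bond. C2-C3 drops to a double bond and C3-C9 rises to a double bond, which makes C3 the central carbon of an allene with C2 and C9 at its ends. C9 is now a terminal methylene group. C1 bears four different substituents, namely hydrogen, the cyclopropyl group, O7 and C2, and is drawn with one defined configuration. B4 is bonded to three oxygens: O7 and the two of the ring. Each reaction energy is taken between the separate, relaxed molecules of the two sides; both levels are run on one set of geometries, from B3LYP-D3(BJ)/def2-SVP; electronic energies in the gas phase are used throughout. This step's reaction energy reads -42.9 kcal/mol at B3LYP-D3(BJ)/def2-SVP and -39.6 kcal/mol at ωB97M-V/def2-TZVP; that is a shift of +3.3 kcal/mol. Among the 34 steps counted for this class, the shift has its median at +3.8 kcal/mol; +2.9 kcal/mol to +4.7 kcal/mol holds eight of ten; this step is among those counted and lies inside that span. On a further step of the class, the reaction energy at ωB97M-V/def2-TZVP is estimated as the one at B3LYP-D3(BJ)/def2-SVP plus 3.8 kcal/mol, allowing 0.9 kcal/mol, as far as that span reaches from the median; that margin is on the change of level alone. Worked on this step, -42.9 kcal/mol plus 3.8 kcal/mol makes -39.1 kcal/mol, against -39.6 kcal/mol at ωB97M-V/def2-TZVP, a gap of 0.5 kcal/mol, inside the margin.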